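`COCc1ccc([C:3]#[N+:4][S-:1])cc1.[CH:9]#[CH:7]>>COCc1ccc(-[c:3]2[n:4][s:1][cH:7][cH:9]2)cc1`

`O=Cc1ccc([C:3]#[N+:4][S-:1])cc1.[CH:9]#[CH:7]>>O=Cc1ccc(-[c:3]2[n:4][s:1][cH:7][cH:9]2)cc1`

One class holds both reactions shown: taken from left to right as drawn, either one is a 1,3-dipolar cycloaddition of a nitrile sulfide to an alkyne.

Both reactions share the same reacting unit and the same partner. In the methoxymethyl member and the formyl member alike, the left-hand side is two separate molecules: a substituted benzene ring carrying the nitrile sulfide unit, with C3 bonded to the ring, N4 on C3 and S1 on N4, and the plain alkyne, with C9 triple-bonded to C7. The right-hand side is one molecule with a new five-membered ring holding one sulfur, one nitrogen and three carbons. Read round that ring, starting at the point where it joins the benzene ring, the atoms are C3, N4, S1, C7, C9. Two bonds appear on the right-hand side that the left-hand side does not have: C3-C9 forms and S1-C7 forms. No bond between labelled atoms is gone outright, but C3-N4 and C9-C7, drawn triple on the left, are ring bonds on the right. The one change between the reactions is the group on the benzene ring: a methoxymethyl group in the methoxymethyl member, a formyl group in the formyl member. On both sides it stands on the ring carbon opposite the one bearing C3. It is on no atom whose bonds change and next to none; the benzene ring lies between it and C3.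

The level B3LYP-D3(BJ)/def2-SVP and the gas phase are common to the four reaction energies; lower means further towards the negative; at 1.0 kcal/mol or less apart, two reaction energies are too close to call; either member's reaction energy is a difference between the separate, relaxed molecules of the two sides: right-hand side less left-hand side; the four numbers rest on the structures optimised at B3LYP-D3(BJ)/def2-SVP, on which the harmonic frequencies are computed at the same level; the conditions behind a free energy are an ideal gas at 1 atm for each molecule, and 298.15 K; a product that is one molecule has less free motion than the two reactants had, and only the free energy counts that loss of entropy.

For the reaction energy in electronic energy the calculation returns -82.2 kcal/mol for the methoxymethyl member and -83.4 kcal/mol for the formyl member; the two differ by 1.2 kcal/mol, with the formyl member the lower.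

The methoxymethyl member's reaction energy in free energy amounts to -66.4 kcal/mol, the formyl member's to -67.5 kcal/mol: the formyl member is lower in reaction energy by 1.1 kcal/mol.

The formyl member's reaction energy less the methoxymethyl member's equals the energy of an exchange on paper, in which the formyl member's reaction runs forwards and the methoxymethyl member's backwards.

From electronic energy to free energy, +15.8 kcal/mol is the shift of the methoxymethyl member's reaction energy and +15.9 kcal/mol that of the formyl member's; the difference between the two changes by 0.1 kcal/mol, from -1.2 kcal/mol to -1.1 kcal/mol.

For this class the count runs over 363 pairs, which draw on 281 reactions: signs aside, the median is 16.9 kcal/mol for a reaction energy's shift and 0.3 kcal/mol for a difference's change, and 0.8 kcal/mol bounds the change in eight pairs out of ten; for the 186 pairs that can be ranked in electronic energy, the ranking in free energy is the same in 170, reversed in none and too close to call in 16; this pair is part of that count.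

On a further pair from this class, take the difference as it stands in electronic energy and use that value in free energy: eight pairs out of ten stay within 0.8 kcal/mol; the ranking is kept in 170 of 186 ranked pairs; one reaction energy alone shifts by 16.9 kcal/mol in the median, at least double the 0.3 kcal/mol of a difference; agreement between the two settings is counted; the accuracy of the harmonic treatment is a separate matter.

The rule, applied to this pair, misses by 0.1 kcal/mol, within the 0.8 kcal/mol allowed; the formyl member stays the lower member, in electronic energy and in free energy.

How often such an estimate holds was counted on some computed cases of the class; for further cases it may hold less often.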